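`CC(C)(C)c1ccc[c:2]([O:3][C:4](C)=[S:8])c1>>CC(C)(C)c1ccc[c:2]([S:8][C:4](C)=[O:3])c1`

`CC(=O)N(C)c1ccc[c:2]([O:3][C:4](C)=[S:8])c1>>CC(=O)N(C)c1ccc[c:2]([S:8][C:4](C)=[O:3])c1`

Taken from left to right as drawn, each of the two reactions is a 1,3 shift of an aryl group from oxygen to sulfur in O-aryl thiono compounds.

The single change between the two structures lies in one ring substituent: the tert-butyl member has a tert-butyl group where the acetyl(methyl)amino member has an acetyl(methyl)amino group, whose nitrogen is bonded to the ring, to a methyl group and to an acetyl group. On the left-hand side of each reaction the ring carbon C2 bears the oxygen O3, and O3 is bonded to C4, a carbon that carries a methyl group and is double-bonded to the sulfur S8. On the right-hand side C2 bears S8, S8 is bonded to C4, and C4 is double-bonded to O3. For both members the right-hand side has the new bond C2-S8, absent on the left-hand side, and C2-O3 is lost. O3-C4 rises to a double bond and C4-S8 drops to a single bond. On both sides of both reactions the changed group stands at the ring position meta to C2, with one ring carbon between C2 and the carbon that bears the group. It sits on no atom whose bonds change and next to none: it is further off.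

Structures are not part of the comparison: reactants and products are those optimised at B3LYP-D3(BJ)/def2-SVP for both levels; what is compared throughout is the electronic reaction energy in the gas phase; a reaction energy is, for both members, the difference between the reactant and the product, each at its lowest located minimum, left-hand side subtracted from right-hand side; lower means further towards the negative; at 1.0 kcal/mol or less apart, two reaction energies are too close to call.

The tert-butyl member has a reaction energy of -11.0 kcal/mol at B3LYP-D3(BJ)/def2-SVP, the acetyl(methyl)amino member one of -12.6 kcal/mol, so that the acetyl(methyl)amino member lies 1.6 kcal/mol lower.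

At B3LYP-D3(BJ)/def2-TZVP the tert-butyl member shows a reaction energy of -13.3 kcal/mol, the acetyl(methyl)amino member one of -14.3 kcal/mol; neither is named as the lower, since 1.0 kcal/mol is too close to call.

The difference, the acetyl(methyl)amino member's reaction energy less the tert-butyl member's, is what a formal exchange would cost or give: the acetyl(methyl)amino member's reaction forwards together with the tert-butyl member's backwards.

Putting B3LYP-D3(BJ)/def2-TZVP in place of B3LYP-D3(BJ)/def2-SVP shifts the tert-butyl member's reaction energy by -2.3 kcal/mol and the acetyl(methyl)amino member's by -1.7 kcal/mol: the difference goes from -1.6 kcal/mol to -1.0 kcal/mol, a change of 0.6 kcal/mol.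

In this class, where 160 pairs of 145 reactions are counted, this change of level shifts a reaction energy by 2.4 kcal/mol and the difference within a pair by 0.1 kcal/mol, median sizes; in eight pairs out of ten the difference changes by at most 0.4 kcal/mol; 60 pairs can be ranked at B3LYP-D3(BJ)/def2-SVP, and at B3LYP-D3(BJ)/def2-TZVP the ranking is unchanged in 51, reversed in none and lost, as too close, in 9; this pair was itself counted for the class.

On a further pair from this class, the difference at B3LYP-D3(BJ)/def2-SVP serves as the estimate at B3LYP-D3(BJ)/def2-TZVP, to within 0.4 kcal/mol eight times out of ten; the lower member stays the lower in 51 of 60 pairs that can be ranked; single reaction energies are shifted at least twice as much, 2.4 kcal/mol against 0.1 kcal/mol in the median; agreement between the two settings is counted; the accuracy of either level is a separate matter.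

Held against that rule, this pair's difference changes by 0.6 kcal/mol, outside the rule's 0.4 kcal/mol; and a ranking is possible at B3LYP-D3(BJ)/def2-SVP (the acetyl(methyl)amino member lower) but not at B3LYP-D3(BJ)/def2-TZVP.

How often such an estimate holds was counted on some computed cases of the class; for further cases it may hold less often.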